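`C/[N:4]=[N+:7](\C)[N-:3]C(=O)CC#N.N#CC[C:9]#[CH:2]`

Bonds to make: N4-C9 and N3-C2, in `C/[N:4]=[N+:7](\C)[N-:3]C(=O)CC#N.N#CC[C:9]#[CH:2]>>C[N:4]1[N:7](C)[N:3](C(=O)CC#N)[CH:2]=[C:9]1CC#N`. As drawn, from left to right, this step is a 1,3-dipolar cycloaddition of an azimine to an alkyne. Two molecules on the left, one on the right. Left side, the azimine `C/[N:4]=[N+:7](\C)[N-:3]C(=O)CC#N`: an open chain of three nitrogens, N4, N7 and N3. N4 carries a methyl group and is double-bonded to N7. N7 carries another methyl group and the formal plus charge, and a single bond joins it to N3. N3 carries the formal minus charge and an acyl group, whose carbonyl carbon is attached to a methylene bearing a cyano group. The other reactant, the alkyne `[CH:2]#[C:9]CC#N`, has its triple bond between C9 and C2: C2 bears a hydrogen, and C9 bears a cyanomethyl group. Right side, the single molecule `C[N:4]1[C:9](CC#N)=[CH:2][N:3](C(=O)CC#N)[N:7]1C`: a five-membered ring, its atoms in order N4, N7, N3, C2, C9. The pairing as drawn puts the methyl-bearing N4 next to the cyanomethyl-bearing C9, and the acyl-bearing N3 next to the hydrogen-bearing C2. No bond between the labelled atoms is gone. N4-N7 drops to a single bond. C9-C2 is triple in the alkyne and double in the ring. The drawing of the product carries no formal charges. Electronic energies in the gas phase are used throughout; one set of geometries, optimised at B3LYP-D3(BJ)/def2-SVP, serves both levels; by reaction energy is meant the difference between the separate, relaxed molecules of the two sides. This step's reaction energy is -60.9 kcal/mol at M06-2X/def2-TZVP and -63.3 kcal/mol at ωB97M-V/def2-TZVP; the shift is -2.4 kcal/mol. In this class, with 413 steps counted, the same change of level shifts the reaction energy by -2.8 kcal/mol in the median, by -3.7 kcal/mol to -1.8 kcal/mol in eight of ten; among those counted, this step lies inside that span. As to a further step of the class, the class's rule gives its reaction energy at ωB97M-V/def2-TZVP as the one at M06-2X/def2-TZVP less 2.8 kcal/mol, with a margin of 1.0 kcal/mol, as far as that span reaches from the median; such a margin covers the move from one level to the other and says nothing of the error left at the second. For this step the rule yields -60.9 kcal/mol less 2.8 kcal/mol, that is -63.7 kcal/mol, where ωB97M-V/def2-TZVP gives -63.3 kcal/mol; 0.4 kcal/mol apart, inside the margin.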